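`FC(F)(F)C1CC[C:3](=[O+:6][O-:4])CC1`

Could you walk me through this step, bond by bond, and tell me how high its barrier is?

Let us begin with the bonds C3-O4 and C3-O6, in the reaction as drawn: `FC(F)(F)C1CC[C:3](=[O+:6][O-:4])CC1>>FC(F)(F)C1CC[C:3]2(CC1)[O:4][O:6]2`. C3-O4 has to form, and C3-O6 drops to a single bond. The two oxygens stay joined to each other in both drawings. As drawn, from left to right, this step is a closure of a carbonyl oxide to a dioxirane.

Now look at what surrounds the reacting atoms. On the left, C3 carries the double bond to O6, O6 bears the formal positive charge, and O4 bears the formal negative charge. The carbon ring is six-membered in both drawings, and the new ring on the right is three-membered, made of one carbon and two oxygens. On each side of C3, two methylene groups lead round to the ring carbon that holds the trifluoromethyl group.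

That leaves several open questions. How close has O4 come to C3 at the transition state? How much of the new bond exists there, and how much double-bond character remains in the old one? Which end of the path lies nearer to that point? What happens to the charges on the two atoms that are joining?

To keep our terms clear, by bond order is meant the Wiberg bond order in the IAO basis, by charge the IAO charge, at B3LYP-D3(BJ)/def2-SVP. In the calculation, the optimised saddle point has C3-O4 at 2.02 Å at the transition state. Its bonding shows a C3-O4 bond order of 0.35 beside a C3-O6 bond order of 1.35. C3-O4 stands at 7% of its change in bond order, and the transition state is early. For comparison, the closed ring has C3-O4 at 1.40 Å at the product end of the path.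

Next, the charges. The calculation starts with C3 with a charge of 0.29 e at the reactant end of the path and O4 with a charge of -0.45 e. At the transition state, the same two atoms appear as C3 with a charge of 0.43 e at the transition state and O4 with a charge of -0.44 e.

Is there any stopping point along the way? The path has a single stage.

Now for the height of the climb, which was your second question. Here, unless something else is named, barriers are counted from the reactant at its lowest located minimum and given in free energy (low modes after Grimme, 1 M), in the gas phase, at ωB97M-V/def2-TZVP//B3LYP-D3(BJ)/def2-SVP. Level after level on the same structures (the saddle point and the minima on both sides, from B3LYP-D3(BJ)/def2-SVP), the barrier in free energy (low modes after Grimme, 1 M) above the reactant at its lowest located minimum in the gas phase reads 22.1 kcal/mol at B3LYP-D3(BJ)/def2-SVP, 21.2 kcal/mol at B3LYP/6-31G(d), 21.6 kcal/mol at M06-2X/def2-TZVP, 22.2 kcal/mol at ωB97X-D/6-311+G(d,p) and 19.2 kcal/mol at ωB97M-V/def2-TZVP.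

What happens when a surrounding medium is added? At B3LYP-D3(BJ)/def2-SVP, in electronic energy, the SMD (solvation model based on density) continuum model of acetonitrile in place of the gas phase moves the barrier, counted from the reactant at its lowest located minimum, by 0.5 kcal/mol: the two values count as about the same.

Finally, where does the step end? Closing the ring comes with a reaction energy of -25.1 kcal/mol in free energy (low modes after Grimme, 1 M) between the reactant and the product, each at its lowest located minimum at ωB97M-V/def2-TZVP//B3LYP-D3(BJ)/def2-SVP in the gas phase.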